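Look at the step as drawn: `C[C:7](/[CH:1]=[CH:11]\[CH:10]=[C:4](\F)[CH:3]=[CH2:2])=[CH2:6]>>C/[C:7]1=[CH:1]/[CH:11]=[CH:10]\[C:4](F)=[CH:3]/[CH2:2][CH2:6]1`. Start with the two ends of the chain, C2 and C6. Both are methylene ends, and neither carries a substituent. Now look at their neighbours. C7, next to C6, bears a methyl group. C3, next to C2, carries one hydrogen, and the atom beside it, C4, bears the fluorine. C1, C11 and C10 in the middle of the chain carry one hydrogen each.

Which atoms have to meet? You can read that straight off the product: C2 and C6 are joined there, and C2-C6 is the new bond. Nothing breaks. The product is a ring of eight carbons. Now walk along the chain from C6 and follow the drawn double bonds. C7-C6 drops to a single bond, C1-C7 rises to a double bond, C11-C1 drops to a single bond, C10-C11 rises to a double bond, C4-C10 drops to a single bond, C3-C4 rises to a double bond, and C2-C3 drops to a single bond.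

The step drawn here, read from left to right, is an 8 pi electrocyclic ring closure of an octatetraene. The barrier is counted from the lowest conformer of the tetraene; the reactant end of the computed path is a coiled form of the chain that lies above that conformer, so the small height over that end is not the barrier of the reaction.

That leaves you with some open questions. How close have the two ends come at the saddle point? How far has the new bond got? What has happened to the bonds along the chain? What charges do the two ends carry? And what does the whole step cost?

Take the distance. The optimised transition state has C2-C6 measuring 2.33 Å at the transition state, and the path closes with C2-C6 measuring 1.53 Å at the product end of the path.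

How far along is the new bond? To answer that you need a yardstick: by bond order is meant the Wiberg bond order in the IAO basis, by charge the IAO charge, at B3LYP-D3(BJ)/def2-SVP. The saddle point has a C2-C6 bond order of 0.30 at the transition state, and C2-C6 stands at 26% of its change in bond order. This is an early transition state.

What about the bonds flanking the new one? Here the calculation shows a C7-C6 bond order of 1.53 at the transition state and a C2-C3 bond order of 1.56. Their neighbours in the chain come with a C1-C7 bond order of 1.29 and a C3-C4 bond order of 1.30.

And the charges on the two ends? One end appears as C2 with a charge of -0.25 e at the reactant end of the path and C2 with a charge of -0.24 e at the transition state. The other appears as C6 with a charge of -0.28 e at the reactant end of the path and C6 with a charge of -0.26 e at the transition state.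

So how high is the climb? For this question, what follows is free energy (harmonic, 1 atm) at ωB97M-V/def2-TZVP on geometries from B3LYP-D3(BJ)/def2-SVP in the gas phase, with each barrier counted from the reactant at its lowest located minimum, wherever nothing else is named. The step has a barrier that comes to 15.6 kcal/mol above the reactant at its lowest located minimum, in free energy (harmonic, 1 atm) at ωB97M-V/def2-TZVP//B3LYP-D3(BJ)/def2-SVP in the gas phase.

Where does it end? The ring closure comes out with a reaction energy of -14.3 kcal/mol between the reactant and the product, each at its lowest located minimum, in free energy (harmonic, 1 atm) at ωB97M-V/def2-TZVP//B3LYP-D3(BJ)/def2-SVP in the gas phase.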